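Study note, the step as drawn: `c1nc(c2ccc([C@@H]3[C@@H](O)[C@H]([C@H](C[N:7](CCC[CH2:3][Br:1])C(C)C)C3)O)n2n1)N>>[N+:7]1(CCC[CH2:3]1)(C(C)C)C[C@@H]1C[C@@H]([C@H]([C@H]1O)O)c1n2c(cc1)c(N)ncn2.[Br-:1]`.

The forecaster's first thought was that the lone pair on N7 would attack C3 from the back and push out bromide. The change drawn is a ring closure in which an amine expels bromide from its own chain. Read off the drawing: two bonds change, N7-C3 forms and C3-Br1 breaks. The product is a cation with a five-membered ring, and bromide leaves as the anion.

The forecaster reasoned that two neutral ends would become a cation and an anion and that nothing around them would ease the separating charge. That should give a strongly polar transition state, with the carbon-bromine bond well stretched and the new N7-C3 bond fairly advanced. The forecaster expected the N7-C3 distance there to stay clearly above its final value. Closing a five-membered ring should cost little in entropy, since only a few rotors would freeze. The tether should also hold the nucleophile near the electrophile. The forecaster argued that the tether would bend the attack angle somewhat away from linear. The isopropyl group and the cyclopentylmethyl substituent on N7 should raise the barrier a bit, although the alkyl groups should also make the nitrogen a better donor. The forecaster judged that the unhindered primary carbon C3 would favour a clean displacement. The two hydroxyl groups might reach the departing bromide and lower the cost appreciably, and the heteroaromatic ring could help too. The forecaster reasoned that part of that benefit might sit in the reactant as well.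

On to the calculation. OrbMol v2 (a neural network potential) produced both geometries and energies. Counting starts at the minimum on the reactant side, with gas-phase free energy (298 K, 1 atm, low modes treated after Grimme), unless said otherwise.

On the overall balance, the computation returns a reaction energy of 3.1 kcal/mol from one end of the path to the other, where the products remain together as an ion pair. The climb comes out as a 26.1 kcal/mol barrier. The blind guess of 23.0 kcal/mol for the barrier came out 3.1 kcal/mol too low. The path was followed from a single initial conformer.

Now the geometry, with the two outer pictures as reference. The reactant has C3-Br1 of length 1.95 Å at the path's reactant end, and the product has N7-C3 measuring 1.53 Å at the path's end.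

Then the saddle point itself. The Wiberg bond orders are those of GFN2-xTB. The computed structure has a bond order of 0.31 for N7-C3 at the saddle point and a bond order of 0.57 for C3-Br1.

Concerning the forming bond, the computation gives N7-C3 of length 2.07 Å at the saddle point. The forecast of 2.05 Å for N7-C3 came out 0.02 Å too short. For the bond that breaks, the same structure has C3-Br1 of length 2.46 Å at the saddle. The forecast of 2.55 Å for C3-Br1 turned out 0.09 Å too long. The potential stands in for ωB97M-V/def2-TZVPD. The uphill reaction energy belongs to the gas phase. A polar solvent stabilises the ammonium and bromide ions, and there such a ring closure runs downhill.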